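Take the drawing and read off what sits on the reacting atoms: `CC[C:6]#[N+:8][S-:7].CS[CH:2]=[CH2:1]>>CC[C:6]1=[N:8][S:7][CH2:1][C@@H:2]1SC`. On the left, C6 carries an ethyl group and is joined to N8, which bears a formal plus charge. N8 in turn holds the terminal S7, which bears a formal minus charge. On the right, C2 carries a methylthio group, while C1 is a bare methylene end. Which bonds must change? Two bonds form, C6-C2 and S7-C1. C2-C1 drops to a single bond, and C6-N8, drawn triple on the left, is drawn double on the right. The product carries a five-membered ring.

As drawn, from left to right, this step is a 1,3-dipolar cycloaddition of a nitrile sulfide to an alkene.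

What would you expect from the structures alone? The forecaster reasoned that the dipole was a high-energy species with a weak nitrogen-sulfur bond. It expected two new sigma bonds and a conventional carbon-nitrogen double bond to release a great deal of energy. The forecaster judged nitrile sulfides to be very reactive dipoles. It thought the pairing of C6 with C2 and S7 with C1 missed the best electronic complementarity. The methylthio group on C2 should add a further cost to the barrier.

So how high is the pass? The level is ωB97M-V/def2-TZVP//B3LYP-D3(BJ)/def2-SVP in the gas phase and the energies are given in electronic energy, unless something else is named; a barrier is counted from the separated molecules. The calculation finds a 10.5 kcal/mol barrier in electronic energy above the separated molecules at ωB97M-V/def2-TZVP//B3LYP-D3(BJ)/def2-SVP in the gas phase. The blind forecast of 14.0 kcal/mol for the barrier in electronic energy above the separated molecules at ωB97M-V/def2-TZVP//B3LYP-D3(BJ)/def2-SVP in the gas phase was 3.5 kcal/mol too high.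

Now walk up the ladder of energies. Next on it stands an 11.3 kcal/mol barrier in electronic energy with zero-point energy above the separated molecules at ωB97M-V/def2-TZVP//B3LYP-D3(BJ)/def2-SVP in the gas phase. One rung on, you meet a 10.9 kcal/mol barrier in enthalpy above the separated molecules at ωB97M-V/def2-TZVP//B3LYP-D3(BJ)/def2-SVP in the gas phase.

The next rung is the quantity that enters a rate constant, the work it takes at a given temperature to bring the molecules to the saddle point. Your opening value of this kind is a 23.4 kcal/mol barrier in free energy (harmonic, 1 atm) above the separated molecules at ωB97M-V/def2-TZVP//B3LYP-D3(BJ)/def2-SVP in the gas phase. Change the standard state and you have a 21.5 kcal/mol barrier in free energy (harmonic, 1 M) above the separated molecules at ωB97M-V/def2-TZVP//B3LYP-D3(BJ)/def2-SVP in the gas phase. Change the treatment of the soft vibrations and you reach a 24.3 kcal/mol barrier in free energy (low modes after Grimme, 1 atm) above the separated molecules at ωB97M-V/def2-TZVP//B3LYP-D3(BJ)/def2-SVP in the gas phase. Both changes in one number give a 22.4 kcal/mol barrier in free energy (low modes after Grimme, 1 M) above the separated molecules at ωB97M-V/def2-TZVP//B3LYP-D3(BJ)/def2-SVP in the gas phase.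

Where does the count begin? So far it has begun at the separated molecules. Move the start and you get a 17.7 kcal/mol barrier in electronic energy above the complex of the two partners at ωB97M-V/def2-TZVP//B3LYP-D3(BJ)/def2-SVP in the gas phase. The same start yields a 19.1 kcal/mol barrier in free energy (low modes after Grimme, 1 atm) above the complex of the two partners at ωB97M-V/def2-TZVP//B3LYP-D3(BJ)/def2-SVP in the gas phase.

And where does the step lead? The path delivers a reaction energy in electronic energy between the minima at the two ends of the path at ωB97M-V/def2-TZVP//B3LYP-D3(BJ)/def2-SVP in the gas phase that comes to -42.6 kcal/mol. The geometry level gives a reaction energy in electronic energy between the minima at the two ends of the path at B3LYP-D3(BJ)/def2-SVP in the gas phase that comes to -35.0 kcal/mol. The two sides show a reaction energy in electronic energy between the separate, relaxed molecules of the two sides at ωB97M-V/def2-TZVP//B3LYP-D3(BJ)/def2-SVP in the gas phase that comes to -49.8 kcal/mol. The blind forecast of -55.0 kcal/mol for the reaction energy in electronic energy between the separate, relaxed molecules of the two sides at ωB97M-V/def2-TZVP//B3LYP-D3(BJ)/def2-SVP in the gas phase was 5.2 kcal/mol too low.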